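The forecaster thought first of a saturated carbon that slides from one nitrogen of an amidine unit to the other. That much can be read off the drawings. The starting material `N[C:3]1=[N:5]C[CH:7](O)[N:1]1N` is a five-membered ring. In it C7, the carbon that carries the hydroxyl group, is bonded to N1, and N1 carries an amino group of its own. C3 sits between N1 and N5, has an amino group outside the ring, and is drawn with a double bond to N5. In the product `N/[N:1]=[C:3](\N)[N:5]1C[CH:7]1O` the carbon C7 is attached to N5 and belongs to a three-membered ring. The C7-N1 bond breaks and the C7-N5 bond forms. C3-N5 drops to a single bond, and N1-C3 rises to a double bond. With labels the step is `N[C:3]1=[N:5]C[CH:7](O)[N:1]1N>>N/[C:3]([N:5]1C[CH:7]1O)=[N:1]\N`.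

The forecaster reasoned that such a move would be awkward to make in one go, since the migrating carbon would have to hang over the amidine while both of its partial bonds were long. It thought that the hydroxyl group and the nitrogen lone pairs could help, by letting C7 take on cation character against an anion-like amidine unit. The forecaster argued that the small ring in the product should make the step costly in energy, so that the transition state would come late. It expected the new contact from C7 to be tighter than the old one at that point, and it expected a high barrier.

Now to the saddle point itself, where the reacting atoms C7, N1, C3 and N5 form a ring of four atoms. The bond that is to be given up starts as C7-N1 at 1.46 Å at the reactant end of the path. In the optimised saddle point one finds C7-N1 at 2.54 Å at the transition state. On this distance, the forecast of 2.20 Å for C7-N1 came out 0.34 Å too short. The other contact of the migrating carbon appears there as C7-N5 at 2.22 Å, and it ends as C7-N5 at 1.44 Å at the product end of the path. The blind forecast of 2.00 Å for C7-N5 at the transition state came out 0.22 Å too short.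

Distances are one way to see what holds C7 in place during the move, and bond orders are another. A word on terms: by bond order is meant the Wiberg bond order in the IAO basis, by charge the IAO charge, at B3LYP-D3(BJ)/def2-SVP. The calculation finds C7-N1 with a bond order of 0.17 at the transition state and C7-N5 with a bond order of 0.34. The amidine backbone shows N1-C3 with a bond order of 1.45 and C3-N5 with a bond order of 1.30. Counted as progress, C7-N1 has made 83% of its change in bond order, while C7-N5 has made 35% of its change in bond order. As for the course of the path, the path has a single stage, and along the path C7-N1 changes before C7-N5. For the pair as a whole, the two forming and breaking bonds have made 59% of their change in bond order on average at the transition state. Regarding where the saddle point lies along the way, the blind forecast that the transition state would be late does not hold: this is a central transition state.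

The charges tell where the electrons of the departing bond go. The nitrogen that lets go begins as N1 with a charge of -0.15 e at the reactant end of the path and becomes N1 with a charge of -0.42 e at the transition state. The migrating carbon goes from C7 with a charge of 0.17 e at the reactant end of the path to C7 with a charge of 0.18 e at the transition state.

What remains is the cost in energy. For everything that comes now, the level is M06-2X/def2-TZVP//B3LYP-D3(BJ)/def2-SVP in the gas phase and the energies are given in electronic energy, unless something else is named; a barrier is counted from the minimum at the reactant end of the path. The product side of the step is reached with a reaction energy in electronic energy between the minima at the two ends of the path at M06-2X/def2-TZVP//B3LYP-D3(BJ)/def2-SVP in the gas phase that comes to 23.2 kcal/mol. Two other functionals were tried for the climb on the same geometries, one giving a barrier in electronic energy above the minimum at the reactant end of the path at B3LYP-D3(BJ)/def2-SVP in the gas phase that comes to 62.2 kcal/mol. The second of them yields a barrier in electronic energy above the minimum at the reactant end of the path at ωB97M-V/def2-TZVP//B3LYP-D3(BJ)/def2-SVP in the gas phase that comes to 67.3 kcal/mol. The reference calculation has a barrier in electronic energy above the minimum at the reactant end of the path at M06-2X/def2-TZVP//B3LYP-D3(BJ)/def2-SVP in the gas phase that comes to 67.6 kcal/mol. Against that figure, the blind forecast of 48.0 kcal/mol for the barrier in electronic energy above the minimum at the reactant end of the path at M06-2X/def2-TZVP//B3LYP-D3(BJ)/def2-SVP in the gas phase came out 19.6 kcal/mol too low.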